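A: Start with the drawing, `Brc1ccc([C@H:9]2C[CH:7]=[CH:3][CH:6]=[CH:8]2)cc1`. C9 is a saturated ring carbon that carries H9 and the bromophenyl group. On one side it is bonded to C8, on the other to the ring methylene.

B: And the methylene is bonded to C7. C7, C3, C6 and C8 make up the diene as drawn, with C7 and C8 as its ends.

A: Yes. In the product `Brc1ccc([C:9]2=[CH:8][CH:6]=[CH:3][CH2:7]C2)cc1` the hydrogen sits on C7. H9-C9 breaks and H9-C7 forms. C9-C8 rises to a double bond, C6-C3 rises to a double bond, C8-C6 drops to a single bond, and C3-C7 drops to a single bond.

B: What would one expect from that alone?

A: The forecaster pictured a single hydrogen shift across the ring, with H9 bridging the two carbons. It reasoned that one such event should run as one smooth stage. It expected the two bonds to hydrogen to change in lockstep along the path.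

B: And the position of the saddle point?

A: The forecaster thought the step would release some energy, since the aryl group would be conjugated with the new diene in the product. It judged that this pull would not be enough to shift the transition state, so it expected a central one.

B: The height?

A: The forecaster argued that the aryl group could spread out radical-like character at the migrating carbon, which should ease the shift. It also reasoned that bringing the two carbons within reach of one hydrogen would keep the cost up.

B: Then let us walk the path. Conventions, please.

A: For the energies, barriers are counted from the minimum at the reactant end of the path; unless something else is named they are given in electronic energy, in the gas phase, at B3LYP-D3(BJ)/def2-SVP. For the bonds, by bond order is meant the Wiberg bond order in the IAO basis.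

B: Where does H9 stand near the start of the stretch?

A: Look at its two distances to carbon: 5% into the stretch of the path in which the bonds change, the electronic energy at B3LYP-D3(BJ)/def2-SVP in the gas phase stands at 16.3 kcal/mol above the minimum at the reactant end of the path; H9-C7 is 2.10 Å long (bond order 0.04), H9-C9 is 1.13 Å long (0.85).

B: Next I would look at the top, at the same two distances.

A: There H9 sits between the two carbons: 52% into that stretch the energy stands at 38.5 kcal/mol; H9-C7 is 1.55 Å long (bond order 0.41), H9-C9 is 1.51 Å long (0.44).

B: Which places the saddle point where?

A: The transition state comes at 52% of the stretch of the path in which the bonds change. On its character, the blind forecast that the transition state would be central holds: judged by how far the bond changes have come, the transition state is central.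

B: Is there any break in the course of the path?

A: The forecast that the path would run in one stage holds: the path runs in one stage.

B: Now the sequence of the two bonds to hydrogen.

A: H9-C9 reaches half of its change at 51% of the stretch of the path in which the bonds change, and H9-C7 reaches half of its change at 55% of that stretch. The blind forecast that the two bonds would change together along the path is left without a verdict here.

B: That leaves the barrier itself.

A: The path has a barrier in electronic energy above the minimum at the reactant end of the path at B3LYP-D3(BJ)/def2-SVP in the gas phase that comes to 38.5 kcal/mol. A single-point energy on the same geometries yields a barrier in electronic energy above the minimum at the reactant end of the path at ωB97M-V/def2-TZVP//B3LYP-D3(BJ)/def2-SVP in the gas phase that comes to 41.1 kcal/mol.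

B: And set against the number named in advance?

A: As to the height, the blind forecast of 34.0 kcal/mol for the barrier in electronic energy above the minimum at the reactant end of the path at B3LYP-D3(BJ)/def2-SVP in the gas phase was 4.5 kcal/mol too low.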